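The forecaster thought at first sight that these two molecules would not help each other. The step as drawn is `FC(F)(F)/[CH:4]=[CH:2]/[CH:8]=[CH2:9].Brc1ccc(C[CH:5]=[O:3])cc1>>FC(F)(F)[C@@H:4]1[CH:2]=[CH:8][CH2:9][C@H:5](Cc2ccc(Br)cc2)[O:3]1`. The step drawn here, read from left to right, is a hetero-Diels-Alder reaction of a diene with a heterodienophile. Partner A is `[CH2:9]=[CH:8]/[CH:2]=[CH:4]/C(F)(F)F`, which bears C2, C4, C8 and C9, and partner B is `[O:3]=[CH:5]Cc1ccc(Br)cc1`, which bears O3 and C5.

The chain of partner A runs C9, C8, C2, C4, with the trifluoromethyl group on C4, and C9 is a methylene end. In partner B, C5 is the aldehyde carbon, O3 is its oxygen, and C5 also bears the bromobenzyl group. Two bonds form, C9-C5 and C4-O3. C8-C2 rises to a double bond, C9-C8 and C2-C4 drop to single bonds, and C5-O3 drops to a single bond. The product has a six-membered ring of C4, C2, C8, C9, C5 and O3. In that ring O3 is joined to both C4 and C5, and the bromobenzyl group stays on C5 outside the ring.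

The forecaster reasoned that the trifluoromethyl group would lower the electron density of the diene. That loss should not help an aldehyde, which the forecaster judged to be a poor electron-rich partner. The forecaster concluded that neither normal nor inverse electron demand would be strongly favored. This particular meeting should therefore be a difficult one. The forecaster expected the two forming bonds to differ at the transition state. It reasoned that a carbon-oxygen bond would be intrinsically shorter and that oxygen would be the more nucleophilic end of the carbonyl. It expected C4-O3 to be the more advanced bond. It pictured C9-C5 as the lagging bond, held at a greater distance by polarization toward oxygen attack on the fluorinated terminus. The forecaster concluded that one advanced bond and one long bond would give a transition state central rather than clearly early or late.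

The calculation starts from the same two molecules. The saddle point that links the two sides carries a single imaginary frequency of 569i cm-1, and along the path the bonds change in one stage. The reacting atoms form a ring of six atoms there, in an endo arrangement.

Energy comes next. The level is ωB97X-D/def2-TZVP//B3LYP-D3(BJ)/def2-SVP in the gas phase, the energies are given in electronic energy and a barrier is counted from the separated molecules, unless something else is named. Across the whole step the calculation has a reaction energy of -25.5 kcal/mol in electronic energy between the separate, relaxed molecules of the two sides at ωB97X-D/def2-TZVP//B3LYP-D3(BJ)/def2-SVP in the gas phase. The climb itself can be divided into what each partner pays to deform and what the deformed pair gets back. The electronic distortion energy of partner A at B3LYP-D3(BJ)/def2-SVP in the gas phase, 28.3 kcal/mol, is larger than that of partner B, 16.2 kcal/mol. Against these costs stands an electronic interaction energy of -26.9 kcal/mol between the two distorted partners at the transition state at B3LYP-D3(BJ)/def2-SVP in the gas phase. The 28.3 kcal/mol of electronic energy to distort partner A, the 16.2 kcal/mol of electronic energy to distort partner B and the electronic interaction energy of -26.9 kcal/mol between them add up to the barrier of 17.6 kcal/mol in electronic energy above the separated molecules at B3LYP-D3(BJ)/def2-SVP in the gas phase. The final figure for the climb is a barrier that comes to 26.1 kcal/mol in electronic energy above the separated molecules at ωB97X-D/def2-TZVP//B3LYP-D3(BJ)/def2-SVP in the gas phase. The blind forecast of 28.0 kcal/mol for the barrier in electronic energy above the separated molecules at ωB97X-D/def2-TZVP//B3LYP-D3(BJ)/def2-SVP in the gas phase was 1.9 kcal/mol too high, which counts as a hit.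

Geometry follows, one forming bond at a time. The optimised structure has C9-C5 at 2.00 Å at the transition state. The forecast of 2.50 Å for C9-C5 was 0.50 Å too long. The other forming bond appears as C4-O3 at 2.05 Å. The forecast of 2.05 Å for C4-O3 was exactly right, which counts as a hit. For reference, the calculation has C9-C5 at 1.54 Å at the product end of the path and C4-O3 at 1.41 Å.

For the electronic side of the same structure, charges are IAO charges and bond orders are Wiberg bond orders in the IAO basis, at B3LYP-D3(BJ)/def2-SVP. The bonds of the old framework show a bond order of 1.41 for C8-C2 at the transition state, a bond order of 1.40 for C9-C8 and a bond order of 1.47 for C2-C4. The carbonyl shows a bond order of 1.42 for C5-O3. Between the two molecules, partner A has given up 0.19 e of charge at the transition state, and partner B has taken up 0.19 e of charge at the transition state. The frontier orbitals stand beside this charge flow: the gap from the HOMO of partner A to the LUMO of partner B at B3LYP-D3(BJ)/def2-SVP, 6.2 eV, is larger than the gap from the HOMO of partner B to the LUMO of partner A at B3LYP-D3(BJ)/def2-SVP, 4.9 eV.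

The forming bonds remain. The bond order of C9-C5 at the transition state, 0.50, is larger than that of C4-O3, 0.34. C9-C5 has covered 51% of the way to its product bond order at the transition state, and C4-O3 has covered 35% of the way to its product bond order. The blind forecast that C4-O3 would be the more advanced bond does not hold. In the motion across the saddle point, C9-C5 makes up 76% of the stretching of the two forming bonds in the imaginary mode, and C4-O3 makes up 24% of the stretching of the two forming bonds in the imaginary mode. On average the two forming bonds stand at 43% of their change in bond order at the transition state. On the look of the transition state as a whole, the blind forecast that the transition state would be central holds: the saddle point is central.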